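`COC[C@@H:6]1[CH:2]=[CH:9][CH2:5][O:3][S@:1]1=O>>COC/[CH:6]=[CH:2]/[CH:9]=[CH2:5].O=[S:1]=[O:3]`

`O=[S@@:1]1[O:3][CH2:5][CH:9]=[CH:2][C@H:6]1c1ccncc1>>O=[S:1]=[O:3].c1cc(/[CH:6]=[CH:2]/[CH:9]=[CH2:5])ccn1`

The two reactions drawn here belong to one class: read from left to right, each is a retro-hetero-Diels-Alder loss of sulfur dioxide from a sultine to a diene.

The ring is the same in the methoxymethyl member and the 4-pyridyl member: six atoms, running S1, O3, C5, C9, C2, C6 and back to S1. S1 carries an exocyclic oxygen beside its two ring bonds, O3 links S1 to the methylene carbon C5, and C2 and C9 are joined by the ring's double bond. Two ring bonds break in each reaction, C6-S1 and C5-O3, and no new bond forms between separate atoms. C6-C2 rises to a double bond, C9-C5 rises to a double bond, and C2-C9 drops to a single bond. O3-S1 rises to a double bond, and S1 departs with its two oxygens. The one group that is changed stands on C6, an atom that loses its bond to S1: in the methoxymethyl member C6 carries a methylene linked through oxygen to a methyl group, and in the 4-pyridyl member it carries a pyridine ring joined through the carbon para to the nitrogen. The products of each reaction are sulfur dioxide and an open diene with the chain C6, C2, C9, C5, where C5 is a terminal methylene and the C6-C2 double bond is drawn trans.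

The kind of energy and the level stay the same throughout: electronic energy, at B3LYP-D3(BJ)/def2-SVP; the zero of both barriers is the reactant at its lowest located minimum; no structure is optimised anew in the solvent model: the geometries are the gas-phase ones; at 1.0 kcal/mol or less a gap counts as too close to call.

In the gas phase one finds a barrier of 20.7 kcal/mol for the methoxymethyl member and of 17.6 kcal/mol for the 4-pyridyl member; the 4-pyridyl member's is the lower by 3.1 kcal/mol.

For the methoxymethyl member the barrier in a conductor-like polarizable continuum model of acetonitrile is 20.6 kcal/mol, for the 4-pyridyl member it is 17.9 kcal/mol, a gap of 2.7 kcal/mol with the 4-pyridyl member as the lower.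

Between the gas phase and the conductor-like model of acetonitrile the two barriers move by -0.1 kcal/mol (the methoxymethyl member) and +0.3 kcal/mol (the 4-pyridyl member); the 4-pyridyl member's barrier less the methoxymethyl member's makes a gap of -3.1 kcal/mol before the change and of -2.7 kcal/mol after, a move of 0.4 kcal/mol.

With 240 pairs of 221 reactions of this class counted, a single barrier moves by a median of 0.5 kcal/mol, the gap of a pair by a median of 0.3 kcal/mol, signs left aside; eight of ten gaps keep within 0.7 kcal/mol; of the 117 pairs whose gap is called in the gas phase, the order is kept in the conductor-like model of acetonitrile by 109, turned round by none and too close to call for 8; this pair is among those counted.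

Should a further pair of this class come up, the estimate of the gap in the conductor-like model of acetonitrile is the gap in the gas phase, to within 0.7 kcal/mol in eight cases of ten; a single barrier moves further, though by less than twice as much: 0.5 kcal/mol in the median against 0.3 kcal/mol; how true the continuum model is lies outside these numbers.

Here the gap moves by 0.4 kcal/mol and so lies within the 0.7 kcal/mol that eight of ten keep; and the order stands: the lower barrier is the 4-pyridyl member's in the gas phase and in the conductor-like model of acetonitrile.

How often such an estimate holds was counted on some computed cases of the class; for further cases it may hold less often.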